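Start at the reactant end of the path, before any bond has started to change. The reaction as drawn is `O=C(C(F)(F)F)[C:3]#[N+:8][S-:5].c1coc([C:9]#[N:7])n1>>O=C(C(F)(F)F)[c:3]1[n:8][s:5][c:9](-c2ncco2)[n:7]1`. The step drawn here, read from left to right, is a 1,3-dipolar cycloaddition of a nitrile sulfide to a nitrile.

Two molecules stand at this end. The nitrile sulfide `O=C([C:3]#[N+:8][S-:5])C(F)(F)F` offers three reacting atoms in a row: C3, N8 and S5. C3 is joined to N8 by a triple bond, and N8 is joined to S5 by a single bond as drawn. N8 carries a formal positive charge and S5 a formal negative charge, and S5 has no other neighbour. C3 has one substituent, a trifluoroacetyl group: the carbonyl carbon stands directly on C3, and that carbonyl carbon also holds the trifluoromethyl group.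

The nitrile `[N:7]#[C:9]c1ncco1` offers two reacting atoms, C9 and N7, joined by a triple bond. N7 is the open end of the cyano group and has no other neighbour. C9 bears an oxazole ring. That ring has five members: one oxygen, one nitrogen and three carbons. Its link to the cyano group runs through the ring carbon that lies between the ring oxygen and the ring nitrogen.

Now read across the arrow. Two bonds form: C3-N7 and S5-C9. The carbon end of the nitrile sulfide takes the nitrogen of the nitrile, and the sulfur end takes the carbon of the nitrile, so a ring closes. No bond breaks. C3-N8 and N7-C9 stay in place, each drawn as a triple bond on the left and as a ring bond on the right.

The product `O=C([c:3]1[n:8][s:5][c:9](-c2ncco2)[n:7]1)C(F)(F)F` is a thiadiazole with a five-membered ring of one sulfur, two nitrogens and two carbons. Going round it, the atoms run C3, N8, S5, C9, N7 and back to C3. The formal charges of the left side are gone from the drawing. C3 still bears the trifluoroacetyl group, and C9 still bears the oxazole ring, so the new ring carries one substituent on each of its two carbons.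

At B3LYP-D3(BJ)/def2-SVP in the gas phase: electronic energies, counted from the complex of the two partners; a bond's progress is the share made of its change in Wiberg bond order between the path's two ends. The step has a barrier of 9.8 kcal/mol and a reaction energy of -50.9 kcal/mol. The saddle point has C3-N7 at 2.17 Å (bond order 0.24) and S5-C9 at 2.60 Å (bond order 0.23). The 55 steps of its class, computed alike, have a median of 20% for how far the two forming bonds have come at the saddle point, and eight of ten lie between 17% and 22%; here it is 20% on the mean: this step lies inside that span. These steps split at their median reaction energy, -51.7 kcal/mol: the more downhill half has its saddle points at a median of 18%, the other half at 21%: in this class the bonds have come less far at the saddle points of the more downhill steps; this step is of the less downhill half. Beside two other classes computed alike, from the most downhill on, each with its median reaction energy and the median of how far the bonds have come at its saddle points: this step's own class, 55 steps: -51.7 kcal/mol, 20%; 53 steps of the kind a [2+2] cycloaddition of a ketene with an alkene to a cyclobutanone: -28.4 kcal/mol, 41%; 182 steps of the kind a loss of carbon monoxide from a pyrrole-2,3-dione to an imidoylketene: +37.8 kcal/mol, 74%. Eight of ten or more of the steps of this step's class keep within 3 points of its median; allow for as much on a next step of the class; less far the more downhill that next step is. This step's reaction energy is better taken from ωB97M-V/def2-TZVP, which on the same geometries gives -61.0 kcal/mol. At ωB97M-V/def2-TZVP the median reaction energy for this step's class would be about -60 kcal/mol in place of -51.7 kcal/mol. At ωB97M-V/def2-TZVP the median reaction energy for the loss of carbon monoxide from a pyrrole-2,3-dione to an imidoylketene would be about +29 kcal/mol in place of +37.8 kcal/mol.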